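`C(C[CH:8]=[CH2:3])C/[CH:1]=[CH:7]/[C:2](C1CC1)=[CH2:6]`

Start with what sits on the reacting carbons. C2 carries a cyclopropyl ring, and next to it C6 is a bare methylene end. C7 bears only a hydrogen. C1 is tied through a chain of three methylene groups to C8, and the alkene at C8 ends in the methylene carbon C3. The step as drawn is `C(C[CH:8]=[CH2:3])C/[CH:1]=[CH:7]/[C:2](C1CC1)=[CH2:6]>>C1C[C@H:8]2[CH2:3][CH2:6][C:2](C3CC3)=[CH:7][C@H:1]2C1`.

The step drawn here, read from left to right, is an intramolecular Diels-Alder reaction.

Two bonds form, C1-C8 and C6-C3. In the drawn product C7-C2 has become a double bond, while C1-C7, C2-C6 and C8-C3 are single bonds.

The forecaster reasoned that the alkene carried no activating group. It thought the cyclopropyl ring only a mild donor. It judged that nothing on either reacting unit would ease the climb. The forecaster argued that the tether would offset only part of the cost. On timing, the forecaster expected C1-C8 to close before C6-C3 because the chain should drag C8 toward C1. It also reasoned, probably mistakenly, that the cyclopropyl ring on C2 would make C1 the more nucleophilic end; a donor on C2 normally favours the adjacent end, C6. Both bonds were expected to form in a single pass, with no intermediate. The forecaster judged that the forming bonds would be well developed at the transition state, and it concluded that the transition state would be central.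

For the energies that follow, energies are given in electronic energy at B3LYP-D3(BJ)/def2-SVP in the gas phase and a barrier is counted from the minimum at the reactant end of the path, unless something else is named. For the bonds, the bond orders are of Wiberg's kind, in the IAO basis.

The blind forecast that the path would run in one stage holds: the path runs in one stage.

Where does the transition state lie? The transition state lies at 44% of the stretch of the path in which the bonds change. The bonds to look at are C1-C8 and C6-C3: once 44% of the stretch of the path in which the bonds change lies behind, the electronic energy at B3LYP-D3(BJ)/def2-SVP in the gas phase has come to 18.9 kcal/mol above the minimum at the reactant end of the path; C1-C8 measures 2.35 Å (bond order 0.30), C6-C3 measures 2.17 Å (0.41).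

The step has a barrier of 24.6 kcal/mol at ωB97M-V/def2-TZVP//B3LYP-D3(BJ)/def2-SVP in the gas phase, in electronic energy, above the minimum at the reactant end of the path. The path itself has a barrier of 18.9 kcal/mol at B3LYP-D3(BJ)/def2-SVP in the gas phase, in electronic energy, above the minimum at the reactant end of the path. The blind forecast of 26.0 kcal/mol for the barrier in electronic energy above the minimum at the reactant end of the path at B3LYP-D3(BJ)/def2-SVP in the gas phase turned out 7.1 kcal/mol too high.

The blind forecast that the transition state would be central does not hold: at the transition state the two forming bonds stand, on average, at 35% of their change in bond order; under 40% counts as early and over 60% as late, so it is early; the per cent of the stretch measures something else, the place on the way.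

Do the two new bonds change together or one after the other? The blind forecast that C1-C8 would change before C6-C3 along the path has the numbers leaning against it: they put C6-C3 ahead, though not by enough on every measure for a firm call.

The next stop on the path concerns the same pair, C1-C8 and C6-C3: once 99% of the stretch of the path in which the bonds change lies behind, the electronic energy at B3LYP-D3(BJ)/def2-SVP in the gas phase has come to 25.4 kcal/mol below the minimum at the reactant end of the path; C1-C8 measures 1.73 Å (bond order 0.91), C6-C3 measures 1.59 Å (0.98).

At 99% of that stretch the path is not yet at its end: the energy there lies 13.9 kcal/mol above the minimum at the product end of the path. Overall the calculation gives a -39.3 kcal/mol reaction energy at B3LYP-D3(BJ)/def2-SVP in the gas phase, in electronic energy, between the minima at the two ends of the path.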